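Question: for the rearrangement `C[NH:8][C:2](=O)[CH2:6][CH:5]=[C:10]=[O:4]>>C[NH:8][C:10](=[O:4])/[CH:5]=[CH:6]\[CH:2]=O`, how high is the barrier at the level of the geometries, and what do the other levels give for the same saddle point and minima?

Answer. In the reactant `C[NH:8][C:2](=O)[CH2:6][CH:5]=[C:10]=[O:4]`, the amide carbon C2 carries a carbonyl oxygen and the methylamino nitrogen N8, and it is joined to the methylene carbon C6. C6 holds the hydrogen H6 and is bonded to C5, which is the CH carbon of a ketene unit made of C5, C10 and O4. In the product `C[NH:8][C:10](=[O:4])/[CH:5]=[CH:6]\[CH:2]=O`, N8 sits on C10, and C2 has become an aldehyde carbon that bears the former H6.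

Reading the two drawings against each other, two groups change places. N8-C2 breaks and N8-C10 forms, which carries the methylamino group across to the ketene carbon. C6-H6 breaks and C2-H6 forms, which hands the hydrogen to the carbon that the nitrogen leaves. C5-C6 rises to a double bond, and C10-C5 drops to a single bond. At the saddle point, six of the seven named atoms form a ring, and one of the changing bonds lies outside that ring: C10-O4, which changes in computed bond order though it is drawn as a double bond on both sides.

Two bonds break and two form in one step. What does that cost, and is the product minimum above or below the reactant minimum? For the energies a convention is needed: what follows is electronic energy at B3LYP-D3(BJ)/def2-SVP in the gas phase wherever nothing else is named, with each barrier counted from the minimum at the reactant end of the path. At the geometries' own level the calculation finds a barrier in electronic energy above the minimum at the reactant end of the path at B3LYP-D3(BJ)/def2-SVP in the gas phase that comes to 50.7 kcal/mol. Between the two ends of the path lies a reaction energy in electronic energy between the minima at the two ends of the path at B3LYP-D3(BJ)/def2-SVP in the gas phase that comes to -2.1 kcal/mol.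

What does the dispersion term contribute? Leaving it out yields a barrier in electronic energy above the minimum at the reactant end of the path at B3LYP/def2-SVP//B3LYP-D3(BJ)/def2-SVP in the gas phase that comes to 51.6 kcal/mol, and at B3LYP-D3(BJ)/def2-SVP, in electronic energy, the D3(BJ) dispersion term moves the barrier, counted from the minimum at the reactant end of the path, by 0.9 kcal/mol, which counts as about the same. The matching energy of reaction is a reaction energy in electronic energy between the minima at the two ends of the path at B3LYP/def2-SVP//B3LYP-D3(BJ)/def2-SVP in the gas phase that comes to -3.1 kcal/mol.

Next come the two single-point levels with the triple-zeta basis. One of them has a barrier in electronic energy above the minimum at the reactant end of the path at M06-2X/def2-TZVP//B3LYP-D3(BJ)/def2-SVP in the gas phase that comes to 54.6 kcal/mol. As a shift, set against B3LYP-D3(BJ)/def2-SVP, M06-2X/def2-TZVP//B3LYP-D3(BJ)/def2-SVP raises the barrier, counted from the minimum at the reactant end of the path, by 3.8 kcal/mol, both in electronic energy in the gas phase. With it goes a reaction energy in electronic energy between the minima at the two ends of the path at M06-2X/def2-TZVP//B3LYP-D3(BJ)/def2-SVP in the gas phase that comes to 0.6 kcal/mol.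

The remaining level returns a barrier in electronic energy above the minimum at the reactant end of the path at ωB97M-V/def2-TZVP//B3LYP-D3(BJ)/def2-SVP in the gas phase that comes to 53.8 kcal/mol. Its companion is a reaction energy in electronic energy between the minima at the two ends of the path at ωB97M-V/def2-TZVP//B3LYP-D3(BJ)/def2-SVP in the gas phase that comes to 0.1 kcal/mol. For the barrier, set against B3LYP-D3(BJ)/def2-SVP, ωB97M-V/def2-TZVP//B3LYP-D3(BJ)/def2-SVP raises the barrier, counted from the minimum at the reactant end of the path, by 3.1 kcal/mol, both in electronic energy in the gas phase.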